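Let us begin with what stands on the board. In `N#CC[N:3]=[N+:7]=[N-:5]`, N3 carries the cyanomethyl group, N7 in the middle bears the formal positive charge and N5 at the end bears the formal negative charge. In `C[C:8]#[C:6]COC`, C8 carries a methyl group and C6 carries a methoxymethyl group. Drawing `COC[c:6]1[n:5][n:7][n:3](CC#N)[c:8]1C` beside them, we see N3-C8 and N5-C6 as the two new bonds, and a ring of five atoms closes.

As drawn, from left to right, this step is a 1,3-dipolar cycloaddition of an azide to an alkyne.

What might we expect from these structures alone? The forecaster reasoned that neither alkyne group should act as a strong donor or acceptor on the triple bond, and it reasoned that the orbital gap between the partners should be large. The cyanomethyl group should pull some density from the azide and help slightly. The two groups on the alkyne should add a little hindrance at the forming bonds. The forecaster concluded that these two effects should roughly cancel. The forecaster reasoned that the triple bond and the cumulated nitrogen pi system of the azide should give way to two new sigma bonds and a triazole ring, and it expected the step to release energy from that exchange. It judged that the regiochemistry should matter little to the reaction energy. The neighbouring methyl and cyanomethyl groups in the product might cost a little energy.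

Now we need a convention for the energies. Energies are given in electronic energy at ωB97M-V/def2-TZVP//B3LYP-D3(BJ)/def2-SVP in the gas phase, unless something else is named, and a barrier is counted from the complex of the two partners.

The calculation gives a 22.5 kcal/mol barrier in electronic energy above the complex of the two partners at ωB97M-V/def2-TZVP//B3LYP-D3(BJ)/def2-SVP in the gas phase. On the climb itself, the blind forecast of 23.5 kcal/mol for the barrier in electronic energy above the complex of the two partners at ωB97M-V/def2-TZVP//B3LYP-D3(BJ)/def2-SVP in the gas phase came out 1.0 kcal/mol too high, which counts as a hit. For the whole step we write down a -71.3 kcal/mol reaction energy in electronic energy between the minima at the two ends of the path at ωB97M-V/def2-TZVP//B3LYP-D3(BJ)/def2-SVP in the gas phase. The blind forecast of -65.0 kcal/mol for the reaction energy in electronic energy between the minima at the two ends of the path at ωB97M-V/def2-TZVP//B3LYP-D3(BJ)/def2-SVP in the gas phase came out 6.3 kcal/mol too high.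

We stay with the same saddle point and change the kind of energy. With the zero-point terms on the board, we have a 22.4 kcal/mol barrier in electronic energy with zero-point energy above the complex of the two partners at ωB97M-V/def2-TZVP//B3LYP-D3(BJ)/def2-SVP in the gas phase. The enthalpy of activation is the difference in enthalpy between the saddle point and the complex, with zero-point and thermal energy included at a given temperature. That quantity appears as a 21.4 kcal/mol barrier in enthalpy above the complex of the two partners at ωB97M-V/def2-TZVP//B3LYP-D3(BJ)/def2-SVP in the gas phase. Next in line stands a 24.4 kcal/mol barrier in free energy (harmonic, 1 atm) above the complex of the two partners at ωB97M-V/def2-TZVP//B3LYP-D3(BJ)/def2-SVP in the gas phase. The treatment of the low modes brings us to a 23.6 kcal/mol barrier in free energy (low modes after Grimme, 1 atm) above the complex of the two partners at ωB97M-V/def2-TZVP//B3LYP-D3(BJ)/def2-SVP in the gas phase. The change of standard state leaves us with a 24.4 kcal/mol barrier in free energy (harmonic, 1 M) above the complex of the two partners at ωB97M-V/def2-TZVP//B3LYP-D3(BJ)/def2-SVP in the gas phase. With both changes in place, we arrive at a 23.6 kcal/mol barrier in free energy (low modes after Grimme, 1 M) above the complex of the two partners at ωB97M-V/def2-TZVP//B3LYP-D3(BJ)/def2-SVP in the gas phase.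

We keep the geometries and turn to the other methods. On the geometries optimised at B3LYP-D3(BJ)/def2-SVP, the saddle point's and those of the minima on both sides, the barrier in electronic energy above the complex of the two partners in the gas phase comes to 18.2 kcal/mol at B3LYP-D3(BJ)/def2-SVP, 20.1 kcal/mol at B3LYP-D3(BJ)/def2-TZVP, 23.4 kcal/mol at M06-2X/6-311+G(d,p), 24.1 kcal/mol at ωB97X-D/def2-TZVP and 22.5 kcal/mol at ωB97M-V/def2-TZVP. We can also write each step away from the geometry's own level. Going from B3LYP-D3(BJ)/def2-SVP to B3LYP-D3(BJ)/def2-TZVP//B3LYP-D3(BJ)/def2-SVP, in electronic energy in the gas phase, raises the barrier, counted from the complex of the two partners, by 1.8 kcal/mol. Next on the board, going from B3LYP-D3(BJ)/def2-SVP to M06-2X/6-311+G(d,p)//B3LYP-D3(BJ)/def2-SVP, in electronic energy in the gas phase, raises the barrier, counted from the complex of the two partners, by 5.2 kcal/mol. The third entry reads across in the same form, and going from B3LYP-D3(BJ)/def2-SVP to ωB97X-D/def2-TZVP//B3LYP-D3(BJ)/def2-SVP, in electronic energy in the gas phase, raises the barrier, counted from the complex of the two partners, by 5.8 kcal/mol.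

The continuum models come last. Going from the gas phase to a conductor-like polarizable continuum model of acetonitrile at B3LYP-D3(BJ)/def2-SVP, in electronic energy, raises the barrier, counted from the complex of the two partners, by 1.1 kcal/mol, and going from the gas phase to the SMD (solvation model based on density) continuum model of acetonitrile at B3LYP-D3(BJ)/def2-SVP, in electronic energy, raises the barrier, counted from the complex of the two partners, by 1.1 kcal/mol. On the next line of the board, going from the gas phase to a conductor-like polarizable continuum model of toluene at B3LYP-D3(BJ)/def2-SVP, in electronic energy, moves the barrier, counted from the complex of the two partners, by 0.6 kcal/mol, which counts as about the same, and going from the gas phase to the SMD (solvation model based on density) continuum model of toluene at B3LYP-D3(BJ)/def2-SVP, in electronic energy, moves the barrier, counted from the complex of the two partners, by 0.4 kcal/mol, which counts as about the same.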